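Begin with the drawing: `N#CC[N:8]=[N+:5]=[N-:2].c1coc([C:7]#[CH:3])c1>>N#CC[n:8]1[n:5][n:2][c:7](-c2ccco2)[cH:3]1`. Read the azide from its substituted end. N8 carries a methylene group, and that methylene carries a cyano group. N5 stands in the middle of the nitrogen chain and bears the formal positive charge. N2 sits at the other end, bears the formal negative charge and carries no group. On the alkyne, C7 carries a furan ring, joined through the ring carbon next to the oxygen. C3 is the terminal carbon and carries one hydrogen.

The step drawn here, read from left to right, is a 1,3-dipolar cycloaddition of an azide to an alkyne.

The new ring in the product has five atoms, three nitrogens and two carbons. Two bonds form, N8-C3 and N2-C7. In the product the furan ring sits on C7, the arm with the cyano group stays on N8, and the hydrogen stays on C3. C3-C7 is drawn triple in the alkyne and stands inside the new ring in the product. N5-N2 also ends up as a ring bond. The drawing leaves the energies open, along with the way the two new bonds share the work.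

The setting, unless another is named: electronic energy, B3LYP-D3(BJ)/def2-SVP, the gas phase, with a barrier measured from the complex of the two partners. Bond orders are Wiberg bond orders in the IAO basis. The path runs in one stage.

Where on the path does the transition state lie? The transition state lies at 31% of the stretch of the path in which the bonds change. Take the atoms N8, C3, N2 and C7 there: once 31% of the stretch of the path in which the bonds change lies behind, the electronic energy at B3LYP-D3(BJ)/def2-SVP in the gas phase has come to 21.0 kcal/mol above the complex of the two partners; N8-C3 measures 2.17 Å (bond order 0.28), N2-C7 measures 2.25 Å (0.26).

How high is the climb to that point? The calculation gives a barrier that comes to 21.0 kcal/mol above the complex of the two partners, in electronic energy at B3LYP-D3(BJ)/def2-SVP in the gas phase. Beside it stands a barrier that comes to 24.8 kcal/mol above the complex of the two partners, in electronic energy at ωB97M-V/def2-TZVP//B3LYP-D3(BJ)/def2-SVP in the gas phase.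

How far have the two new bonds come by the transition state, going by bond order? The two forming bonds have made 21% of their change in bond order at the transition state, on average: by that measure (under 40% early, over 60% late) it is early; where it lies on the way, in per cent of the stretch, is another measure. And how do N8-C3 and N2-C7 stand against each other there? At the transition state, N8-C3 and N2-C7 are about equally far along.

Do the two bonds change together along the path, or one after the other? Along the path N8-C3 and N2-C7 change together. N8-C3 reaches half of its change at 55% of the stretch of the path in which the bonds change, and N2-C7 reaches half of its change at 56% of that stretch.

Now take N8-C3 and N2-C7 again: once 99% of the stretch of the path in which the bonds change lies behind, the electronic energy at B3LYP-D3(BJ)/def2-SVP in the gas phase has come to 45.3 kcal/mol below the complex of the two partners; N8-C3 measures 1.44 Å (bond order 1.18), N2-C7 measures 1.41 Å (1.23).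

The point at 99% of that stretch is not the path's end: its energy stands 22.1 kcal/mol above the minimum at the product end of the path. The step has a -67.4 kcal/mol reaction energy between the minima at the two ends of the path, in electronic energy at B3LYP-D3(BJ)/def2-SVP in the gas phase.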